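`COC/[C:3](=[CH:1]/[CH:6]=[N:9]/C)[O:7][C:2](C)=O>>COC[C:3](/[CH:1]=[CH:6]\[N:9](C)[C:2](C)=O)=[O:7]`

`C/[N:9]=[CH:6]/[CH:1]=[C:3](/c1cccc(F)c1)[O:7][C:2](C)=O>>C[N:9](/[CH:6]=[CH:1]\[C:3](c1cccc(F)c1)=[O:7])[C:2](C)=O`

As drawn, from left to right, either reaction is a 1,5-shift of an acyl group from oxygen to nitrogen.

In the methoxymethyl member and the 3-fluorophenyl member alike, the chain of reacting atoms is the same: O7 stands on C3, C3 is double-bonded to C1, C1 is joined to C6, and C6 is double-bonded to N9. The nitrogen N9 carries a methyl group and O7 carries an acetyl group, whose carbonyl carbon is C2, so each reactant is an enol acetate joined to an imine. In both reactions N9-C2 forms and O7-C2 breaks, which passes the acetyl group from O7 to N9. Along the chain, C3-O7 rises to a double bond, C1-C3 drops to a single bond, C6-C1 rises to a double bond and N9-C6 drops to a single bond.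

One group differs between the two reactants, and it stands on C3. In the methoxymethyl member it is a methylene bonded to C3 and bearing a methoxy group; in the 3-fluorophenyl member it is a phenyl ring bonded to C3 through one ring carbon, with fluorine meta to that carbon. C3 is an end of neither N9-C2 nor O7-C2, and it is the direct neighbour of O7, so the group sits next to an atom that loses a bond. Each product is a ketone with its carbonyl at C3-O7, and N9 is an amide nitrogen bearing the methyl and acetyl groups and bonded to C6, with C3 and N9 drawn cis across the C6-C1 double bond.

Which barrier is the lower is said only for gaps over 1.0 kcal/mol; every barrier below is computed at B3LYP-D3(BJ)/def2-SVP in the gas phase; for either member a barrier is the height above the reactant at its lowest located minimum; one set of geometries, from B3LYP-D3(BJ)/def2-SVP, serves both kinds of energy, and the harmonic frequencies come from there too; a free energy here means 298.15 K and an ideal gas at 1 atm for every molecule.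

The methoxymethyl member comes to a barrier of 8.7 kcal/mol in electronic energy, the 3-fluorophenyl member to one of 7.5 kcal/mol: the two lie 1.2 kcal/mol apart, and the 3-fluorophenyl member has the lower barrier.

In free energy, the methoxymethyl member has a barrier of 10.5 kcal/mol and the 3-fluorophenyl member one of 10.0 kcal/mol, a gap of 0.5 kcal/mol: too close to call.

Between electronic energy and free energy the two barriers move by +1.8 kcal/mol (the methoxymethyl member) and +2.5 kcal/mol (the 3-fluorophenyl member); taken as the 3-fluorophenyl member's barrier less the methoxymethyl member's, the gap is -1.2 kcal/mol in electronic energy and -0.5 kcal/mol in free energy, a move of 0.7 kcal/mol.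

With 171 pairs of 150 reactions of this class counted, by size, the median move is 2.2 kcal/mol for a barrier and 0.4 kcal/mol for a gap, and eight gaps of ten move by 1.0 kcal/mol or less; 104 of the pairs have a gap that is called in electronic energy: in free energy the order is kept in 93 of these, turned round in none and too close to call in 11; the count holds this pair too.

Should a further pair of this class come up, take the gap in electronic energy as the estimate of the gap in free energy, usually to within 1.0 kcal/mol; a barrier by itself moves by 2.2 kcal/mol in the median, at least twice as far as a gap (0.4 kcal/mol); these numbers are on the change of the kind of energy alone, not on how true the harmonic treatment is.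

The gap of this pair moves by 0.7 kcal/mol, which lies within the 1.0 kcal/mol of eight in ten; and the order that is called in electronic energy cannot be called in free energy.

How often such an estimate holds was counted on some computed cases of the class; for further cases it may hold less often.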